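The question is how far along its path the saddle point of `c1ccc(-c2ccccc2[C:5]2=[CH:4][C:2](=[O:3])[C:6](=[O:1])[O:10]2)nc1>>c1ccc(-c2ccccc2[C:5]([CH:4]=[C:2]=[O:3])=[O:10])nc1.[C-:6]#[O+:1]` lies, and how that position stands among the steps of its class.

O10-C6 and C6-C2 are the two bonds that have to break, and no bond between atoms that were unbonded has to be made. Both of these bonds end at C6, the carbon that leaves. The reactant is `O=C1C=C(c2ccccc2-c2ccccn2)OC1=O`, and the products are `O=C=CC(=O)c1ccccc1-c1ccccn1` and `[C-]#[O+]`. As drawn, from left to right, this step is a loss of carbon monoxide from a furan-2,3-dione to an alpha-oxoketene.

The reactant holds a five-membered ring of one oxygen and four carbons. Going round it from the oxygen, O10 is bonded to C6, C6 to C2, C2 to C4, C4 to C5, and C5 back to O10. C6 carries O1 and C2 carries O3, each as a carbonyl oxygen, so the two carbonyl groups stand on adjacent ring atoms. C4 and C5 are joined by the carbon-carbon double bond of the ring. C4 carries one hydrogen as its only group outside the ring. C5 carries the one substituent of the ring: a benzene ring, whose carbon adjacent to the point of attachment bears a pyridine ring, joined through the pyridine carbon next to the nitrogen. This aryl group therefore sits on the ring carbon bonded to O10 and C4.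

Now the account of the step. C6 departs with O1 as carbon monoxide, and C6-O1 goes from the double bond of the carbonyl group to the triple bond as drawn, with a formal negative charge on C6 and a formal positive charge on O1. The ring is opened, and what remains is an open chain. O10 stays on C5, and O10-C5 rises to a double bond, which turns the ring oxygen into the oxygen of a ketone group. C4-C5 drops to a single bond. C2-C4 rises to a double bond, and C2, which keeps O3, becomes the carbon between O3 and C4 in the ketene unit. C4 keeps its hydrogen and links this unit to C5, and C5 keeps the aryl group with its pyridine ring.

How far a bond has come means the share that it has made of its change in Wiberg bond order between the path's two ends; energies are electronic, at B3LYP-D3(BJ)/def2-SVP, in the gas phase, counted from the minimum at the reactant end of the path. 28.7 kcal/mol is the barrier, +19.0 kcal/mol the reaction energy. The saddle point in numbers: O10-C6 2.05 Å (bond order 0.26) and C6-C2 2.08 Å (bond order 0.36). There the two breaking bonds have come 67% of their way on the mean; in its class, 158 steps computed alike, the median is 69% and eight of ten lie between 65% and 74%: this step lies inside that span. Of these steps the half with a reaction energy of +18.8 kcal/mol or under has its saddle points at a median of 67%, the other half at 72%: in this class the bonds have come less far at the saddle points of the less uphill steps; this step is of the more uphill half. Beside two other classes computed alike, from the most downhill on, each with its median reaction energy and the median of how far the bonds have come at its saddle points: a 1,3-dipolar cycloaddition of a nitrile ylide to an alkyne, 46 steps: -91.5 kcal/mol, 16%; a loss of carbon dioxide from a beta-lactone ([2+2] cycloreversion to an alkene), 142 steps: -14.7 kcal/mol, 59%; this step's class, 158 steps: +18.8 kcal/mol, 69%. Over the steps of this step's class the bond in O10-C6's place is the further along at the saddle point in 78 of every 100, the one in C6-C2's place in 0; in 22 the two are level or no call can be made; in this step O10-C6 is the further along. On a next step of this step's class allow for 5 points to either side of the class's median: eight of ten or more of its steps lie within that; less far the less uphill that next step is.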